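`COC(=O)[N:5]=[N+:3]=[N-:6].O=C(C(F)(F)F)[CH:1]=[CH2:4]`

I begin with the drawing. The azide is common to all four members: `COC(=O)[N:5]=[N+:3]=[N-:6]`. N5 carries the ester group, N3 sits in the middle of the chain, and N6 is the bare terminal nitrogen. The alkene is what varies. C1 carries the varied group and C4 is the methylene end. I write the four alkenes down: `[CH2:4]=[CH:1]C(=O)C(F)(F)F` with the trifluoroacetyl group, `C=CCOC` with the methoxymethyl group, `C=CC(=O)NC` with the methylcarbamoyl group, `C=C[Se]C` with the methylseleno group.

I sort them. The trifluoroacetyl and methylcarbamoyl groups both put a carbonyl carbon directly on C1. The methylseleno group puts a selenium atom directly on C1. The methoxymethyl group puts a saturated carbon on C1, and its oxygen sits on that carbon.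

Now the reaction, with the trifluoroacetyl member as drawn: `COC(=O)[N:5]=[N+:3]=[N-:6].O=C(C(F)(F)F)[CH:1]=[CH2:4]>>COC(=O)[N:5]1[N:3]=[N:6][CH2:4][C@H:1]1C(=O)C(F)(F)F`. N5-C1 forms. N6-C4 forms. These two new bonds close a ring of five atoms: N5, N3, N6, C4, C1. C1-C4 drops to a single bond, and N5-N3 drops to a single bond. The varied group stays on C1, right on the ring. At the transition state the reacting atoms form a ring of five atoms in every member.

What would a forecaster say from the structures alone? The forecaster reasoned that the ester group pulled electron density out of the azide. It reasoned that an electron-rich alkene would suit such a dipole best. The forecaster expected the lowest barrier from the methylseleno member, with its strong lone-pair donation into the double bond. The forecaster thought the methoxymethyl alkene essentially neutral and expected an intermediate barrier. Both carbonyl members should sit above that, as poor partners for an electron-poor azide. The forecaster reasoned that the trifluoroacetyl group would open the alternative orbital pairing. It expected the methylcarbamoyl member to be the worst partner of the four.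

Now I need energies. The setting, unless another is named: electronic energy, ωB97M-V/def2-TZVP//B3LYP-D3(BJ)/def2-SVP, the gas phase; a barrier is measured from the separated molecules. The blind forecast that the barriers would rise in the order the methylseleno member, the methoxymethyl member, the trifluoroacetyl member and the methylcarbamoyl member does not hold: in rising order of the barrier in electronic energy above the separated molecules at ωB97M-V/def2-TZVP//B3LYP-D3(BJ)/def2-SVP in the gas phase: the methylcarbamoyl member, 17.4 kcal/mol, and the methoxymethyl member, 18.1 kcal/mol, about the same; the trifluoroacetyl member, 19.4 kcal/mol; the methylseleno member, 20.9 kcal/mol. Across the four I read a range of 3.5 kcal/mol between the lowest and the highest value of the barrier in electronic energy above the separated molecules at ωB97M-V/def2-TZVP//B3LYP-D3(BJ)/def2-SVP in the gas phase in the series.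

I test one quantity at a time, and I start with the reaction energy. In rising order of the reaction energy in electronic energy between the separate, relaxed molecules of the two sides at ωB97M-V/def2-TZVP//B3LYP-D3(BJ)/def2-SVP in the gas phase: the methoxymethyl member, -34.0 kcal/mol, and the methylcarbamoyl member, -33.8 kcal/mol, about the same; the methylseleno member, -30.5 kcal/mol; the trifluoroacetyl member, -27.9 kcal/mol. Does the reaction energy go along with the barrier here?

Among the four members, in four of the five pairs that differ in both, the lower barrier in electronic energy above the separated molecules at ωB97M-V/def2-TZVP//B3LYP-D3(BJ)/def2-SVP in the gas phase goes with the lower reaction energy between the separate, relaxed molecules of the two sides, in the other one with the higher.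

Next I take the N6-C4 distance at the transition state. In rising order of the length of N6-C4 at the transition state: the trifluoroacetyl member, 2.00 Å; the methylseleno member, 2.06 Å; the methoxymethyl member, 2.10 Å, and the methylcarbamoyl member, 2.10 Å, about the same. Does that distance go along with the barrier here?

Among the four members, in four of the five pairs that differ in both, the lower barrier in electronic energy above the separated molecules at ωB97M-V/def2-TZVP//B3LYP-D3(BJ)/def2-SVP in the gas phase goes with the longer N6-C4 distance at the transition state, in the other one with the shorter.

Now I ask how far the bonds have come. The bond orders are of Wiberg's kind, in the IAO basis, at B3LYP-D3(BJ)/def2-SVP. The transition state is early in all four members. Member by member, the two forming bonds have made 38% of their change in bond order on average at the transition state of the trifluoroacetyl member, and the two forming bonds have made 35% of their change in bond order on average at the transition state of the methoxymethyl member. For the other two, the two forming bonds have made 33% of their change in bond order on average at the transition state of the methylcarbamoyl member, and the two forming bonds have made 35% of their change in bond order on average at the transition state of the methylseleno member. I split the methylseleno member by bond: N5-C1 stands at 28% of its change in bond order, and N6-C4 stands at 42% of its change in bond order. I do the same for the trifluoroacetyl member: N5-C1 stands at 32% of its change in bond order at the transition state of the trifluoroacetyl member, and N6-C4 stands at 44% of its change in bond order.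

One question remains: how evenly do the two bonds change? The calculation gives a synchronicity of 0.84 at the transition state of the trifluoroacetyl member and a synchronicity of 0.89 at the transition state of the methoxymethyl member. Beside these stand a synchronicity of 0.86 at the transition state of the methylcarbamoyl member and a synchronicity of 0.79 at the transition state of the methylseleno member.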